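Read as drawn, the reaction `CCO[C:8](=[O:6])[C@H:5](C)[Si:4](C)(C)C>>CCO/[C:8]([O:6][Si:4](C)(C)C)=[CH:5]\C` has a trimethylsilyl group, attached through Si4, on the carbon next to an ethyl ester group: C5 bears that silyl group, a methyl group and a hydrogen, and it is bonded to the carbonyl carbon C8. As drawn, from left to right, this step is a 1,3-shift of a silyl group from carbon to oxygen.

The reactant is an ethyl propanoate carrying silicon on C5. With four different substituents, C5 is a stereocentre, and the drawn structure specifies its configuration. C8 holds three atoms as drawn: C5, the ethoxy oxygen and the carbonyl oxygen O6, which is joined to C8 by a double bond and has no other partner. Si4 carries three methyl groups, and these appear unchanged on both sides of the arrow. The ethoxy group on C8 likewise appears unchanged, as do the methyl group and the hydrogen on C5.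

The changes lie among Si4, O6, C5 and C8. The Si4-C5 bond breaks. The Si4-O6 bond forms. The C5-C8 bond rises to a double bond. The C8-O6 bond drops to a single bond.

The product is a silyl ketene acetal. New in it are the bond from silicon to oxygen and the carbon-carbon double bond. C8 now bears the ethoxy group and the silylated oxygen O6, while C5 is a vinylic carbon bearing a hydrogen and the methyl group, and it is no longer a stereocentre. As drawn, that methyl group stands cis to the ethoxy group across the double bond.

Counted from the reactant at its lowest located minimum: electronic energies, gas phase, geometries from B3LYP-D3(BJ)/def2-SVP throughout. The barrier of this step: 37.9 kcal/mol at B3LYP-D3(BJ)/def2-SVP; 34.6 kcal/mol at ωB97M-V/def2-TZVP; the move, -3.3 kcal/mol. Among the 83 steps of its class computed alike the median move is -3.5 kcal/mol; between -4.1 kcal/mol and -2.8 kcal/mol lie eight of ten: this step lies inside that span. A next step of this class computed alike: its barrier at B3LYP-D3(BJ)/def2-SVP plus the class's median, give or take 0.7 kcal/mol, is what to expect at ωB97M-V/def2-TZVP: it held in eight of ten or more of these steps. On this step itself 37.9 kcal/mol with the median added gives 34.4 kcal/mol, 0.2 kcal/mol from the 34.6 kcal/mol at ωB97M-V/def2-TZVP: within that allowance; taken as it is, the barrier at B3LYP-D3(BJ)/def2-SVP misses that at ωB97M-V/def2-TZVP by 3.3 kcal/mol; this step is one of the 83 steps counted.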